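I look at the drawn step: `O=C(NO)c1ccc(C[N:8](CCC[CH2:3][Br:7])[C@H](c2ccccc2)c2nnnn2C2CCCCC2)cc1>>O=C(NO)c1ccc(C[N+:8]2([C@H](c3ccccc3)c3nnnn3C3CCCCC3)CCC[CH2:3]2)cc1.[Br-:7]`. I read N8 before anything else. It carries three carbon groups and no hydrogen. One group is a benzyl methylene, and the benzene ring behind it bears a hydroxamic acid group. The second is a stereocentre that holds a phenyl ring and a tetrazole ring, and the tetrazole bears a cyclohexyl group. The third is a chain of four carbons. That chain terminates at C3, a methylene that carries Br7.

The drawing shows a displacement of bromide by an amine of the same chain, which closes a ring.

Now I count the changes. N8-C3 forms. C3-Br7 breaks. Two bonds change, one of each kind. On the right of the drawing, N8 bears a formal positive charge and Br7 stands apart as bromide. The product holds a new five-membered ring, made of one nitrogen and four carbons.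

That gives me my questions. How long are the two bonds at the saddle point? How far has each one changed there? How high is the barrier? Where does the step finish?

I take the breaking bond in the reactant: I have a C3-Br7 separation of 1.95 Å at the path's start. The transition state shows 2.02 Å for N8-C3 and 2.56 Å for C3-Br7 at the saddle. For the new bond, I note an N8-C3 length of 1.52 Å at the product end of the path.

Lengths are one measure, and I want the bonds themselves too. Here bond orders are of Wiberg's kind, by GFN2-xTB. The saddle point carries a bond order of 0.35 for N8-C3 at the transition state and a bond order of 0.52 for C3-Br7.

The geometry is done, and I turn to energy.

The origin of both geometries and energies is OrbMol v2, a neural network potential.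

For what comes now, the scale is gas-phase electronic energy, from the minimum on the reactant side, save where noted.

How high is the climb? I get a barrier of 29.6 kcal/mol. The path started from one starting conformer.

And where does the step finish? The calculation puts it at a reaction energy that comes to -5.5 kcal/mol between the path's two minima, the products lying together as an ion pair. The potential aims to copy ωB97M-V with def2-TZVPD.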